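The forecaster had the structures and no number of the calculation. I put myself in the same seat and start with the drawing: `CC(=O)[CH:2]=[N+:7]=[N-:6].c1ccc(C[C:4]#[CH:9])nc1>>CC(=O)[C@H:2]1[N:7]=[N:6][CH:9]=[C:4]1Cc1ccccn1`.

As drawn, from left to right, this step is a 1,3-dipolar cycloaddition of a diazo compound to an alkyne.

Partner A is `CC(=O)[CH:2]=[N+:7]=[N-:6]`, which bears C2, N6 and N7, and partner B is `[CH:9]#[C:4]Cc1ccccn1`, which bears C4 and C9.

I read the atoms one by one. C2 carries the acetyl group and a hydrogen. C2 is joined to N7, and N7 is joined to N6. C4 carries a methylene group tied to the pyridine ring. C9 is the terminal carbon of the alkyne and keeps its hydrogen. Two bonds form, C2-C4 and N6-C9. C2-N7 drops to a single bond, and C4-C9 drops to a double bond. The product ring holds five atoms: C2, N7, N6, C9 and C4. That much anyone can read off the page, and I commit to it before going on.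

Now I retell the reasoning that came from those structures alone. The forecaster reasoned that the acetyl group on C2 would withdraw electron density from the dipole. It reasoned that this would stabilise the diazo compound and make it sluggish. The alkyne should bring only an alkyl-type substituent to the encounter. The forecaster expected a barrier typical of an unactivated pairing of diazo compound and alkyne.

Then came the geometry. The forecaster thought C2 the more nucleophilic and more polarisable end of the dipole. C2 should therefore reach further toward C4. N6 should trail behind on its way to C9. The forecaster expected C2-C4 to be clearly shorter than N6-C9 at the transition state. Both distances should still lie beyond final bond lengths. The forecaster expected appreciable rehybridisation at C2 and C4. That should place the transition state around the middle of the path.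

I turn to the calculation now. It locates a saddle point with a single imaginary frequency of 499i cm-1. The path has a single stage. At that saddle point the reacting atoms form a ring of five atoms, and the carbonyl group on C2 is s-trans.

I take the new carbon-carbon contact next. The optimised structure has C2-C4 measuring 2.23 Å at the transition state. The forecast of 2.25 Å for C2-C4 is 0.02 Å longer than the calculated value and counts as a hit. For scale, I note C2-C4 measuring 1.49 Å at the product end of the path.

The nitrogen-carbon contact is my next stop. The same structure has N6-C9 measuring 2.21 Å at the transition state. The forecast of 2.48 Å for N6-C9 is 0.27 Å longer than the calculated value. For scale again, I note N6-C9 measuring 1.42 Å at the product end of the path.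

Then I look at the motion across the saddle point: C2-C4 makes up 59% of the stretching of the two forming bonds in the imaginary mode, and N6-C9 makes up 41% of the stretching of the two forming bonds in the imaginary mode.

I need a yardstick now. By bond order is meant the Wiberg bond order in the IAO basis, by charge the IAO charge, at B3LYP-D3(BJ)/def2-SVP. How far along are the new bonds at the saddle point? The bond order of C2-C4 at the transition state, 0.30, and that of N6-C9, 0.32, are about the same. In the bonds already present in the partners I read a bond order of 1.26 for C2-N7 at the transition state, a bond order of 2.52 for C4-C9 and a bond order of 2.27 for N7-N6. C2-C4 has made 30% of its change in bond order, and N6-C9 has made 28% of its change in bond order. The two forming bonds have made 29% of their change in bond order on average. The blind forecast that the transition state would be central does not hold: this is an early transition state.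

Next I go to the frontier orbitals of the two partners. The gap from the HOMO of partner A to the LUMO of partner B at B3LYP-D3(BJ)/def2-SVP, 5.9 eV, is larger than the gap from the HOMO of partner B to the LUMO of partner A at B3LYP-D3(BJ)/def2-SVP, 4.8 eV. I follow the charge between them as well. Partner A has given up 0.03 e of charge at the transition state, and partner B has taken up 0.03 e of charge at the transition state.

Energy is my final question, and I fix the convention for it. Unless something else is named, an energy here is an electronic energy with zero-point energy at ωB97M-V/def2-TZVP on geometries from B3LYP-D3(BJ)/def2-SVP in the gas phase and a barrier is counted from the separated molecules. What does it cost to bend the partners into shape? The electronic distortion energy of partner A at B3LYP-D3(BJ)/def2-SVP in the gas phase, 22.0 kcal/mol, is larger than that of partner B, 13.2 kcal/mol. The 22.0 kcal/mol of electronic energy to distort partner A, the 13.2 kcal/mol of electronic energy to distort partner B and the electronic interaction energy of -22.2 kcal/mol between them add up to the barrier of 13.0 kcal/mol in electronic energy above the separated molecules at B3LYP-D3(BJ)/def2-SVP in the gas phase.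

Then I put a continuum around the molecules. The barrier, counted from the separated molecules, rises by 1.8 kcal/mol on the way from the gas phase into the SMD (solvation model based on density) continuum model of toluene, at B3LYP-D3(BJ)/def2-SVP, in electronic energy. The barrier, counted from the separated molecules, rises by 3.2 kcal/mol on the way from the gas phase into the SMD (solvation model based on density) continuum model of acetonitrile, at B3LYP-D3(BJ)/def2-SVP, in electronic energy.

For the whole step I note a reaction energy of -45.7 kcal/mol between the separate, relaxed molecules of the two sides, in electronic energy with zero-point energy at ωB97M-V/def2-TZVP//B3LYP-D3(BJ)/def2-SVP in the gas phase.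

Now I settle the height of the barrier. One set of structures, the saddle point and the minima on both sides as optimised at B3LYP-D3(BJ)/def2-SVP, gives a barrier in electronic energy with zero-point energy above the separated molecules in the gas phase of 14.3 kcal/mol at B3LYP-D3(BJ)/def2-SVP, 18.8 kcal/mol at B3LYP-D3(BJ)/def2-TZVP, 13.8 kcal/mol at PBE0-D3(BJ)/def2-SVP, 20.4 kcal/mol at ωB97X-D/6-311+G(d,p) and 20.2 kcal/mol at ωB97M-V/def2-TZVP. The blind forecast of 19.0 kcal/mol for the barrier in electronic energy with zero-point energy above the separated molecules at ωB97M-V/def2-TZVP//B3LYP-D3(BJ)/def2-SVP in the gas phase lies 1.2 kcal/mol under the calculated value and counts as a hit.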